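In `COC(=O)[C:1]1=[CH:9][C@H:7]2[C@H](C)[C@H](Cl)[C@@H:2]1[O:3][C:5]2=O>>COC(=O)[C:1]1=[CH:2][C@@H](Cl)[C@@H](C)[CH:7]=[CH:9]1.O=[C:5]=[O:3]`, the bonds C7-C5 and C2-O3 have to break. As drawn, from left to right, this step is a retro-Diels-Alder loss of carbon dioxide from the bicyclic adduct of a 2-pyrone and an alkene. The reactant `COC(=O)[C:1]1=[CH:9][C@@H:7]2[C:5](=O)[O:3][C@H:2]1[C@@H](Cl)[C@H]2C` is a bridged lactone with two bridgehead carbons, C7 and C2. Three bridges of two atoms each join them: the alkene pair C9 and C1, a saturated pair of carbons bearing a methyl group and a chlorine atom respectively, and the lactone pair C5 and O3. The methyl-bearing carbon is bonded to C7, the chlorine-bearing carbon to C2. C7 and C2 each carry one hydrogen, as does C9. C1 carries the methyl ester group. C5 is a carbonyl carbon: besides O3 and C7 it has a double bond to an oxygen atom that carries no label. The product side has two separate molecules. One is `COC(=O)[C:1]1=[CH:2][C@@H](Cl)[C@@H](C)[CH:7]=[CH:9]1`, a ring of six carbons with two carbon-carbon double bonds separated by one single bond. The other is `O=[C:5]=[O:3]`, made up of C5, O3 and the unlabelled oxygen. C7-C9 rises to a double bond, and C1-C2 rises to a double bond. Between them, C9-C1 drops to a single bond. O3-C5 rises to a double bond, which gives C5 two double bonds to oxygen. C1 and C9 are the inner carbons of the diene unit, C2 and C7 its ends. The comparison is of electronic energies in the gas phase; a reaction energy is the difference between the separate, relaxed molecules of the two sides; both levels are run on one set of geometries, from B3LYP-D3(BJ)/def2-SVP. The reaction energy of this step is -6.0 kcal/mol at B3LYP-D3(BJ)/def2-SVP, -12.6 kcal/mol at B3LYP-D3(BJ)/def2-TZVP, a shift of -6.6 kcal/mol. Over 384 counted steps of this class, the median shift is -6.7 kcal/mol, with eight of ten between -7.5 kcal/mol and -6.2 kcal/mol; this step, one of those counted, lies inside that span. With a further step of this class in hand, take 6.7 kcal/mol off the value at B3LYP-D3(BJ)/def2-SVP, and the result estimates its reaction energy at B3LYP-D3(BJ)/def2-TZVP; the margin is 0.8 kcal/mol, as far as that span reaches from the median; that margin is on the change of level alone. Worked on this step, -6.0 kcal/mol less 6.7 kcal/mol makes -12.7 kcal/mol; the value computed at B3LYP-D3(BJ)/def2-TZVP is -12.6 kcal/mol, a gap of 0.1 kcal/mol, inside the margin. With the geometries unchanged, a better level, ωB97M-V/def2-TZVP, gives this step a reaction energy of -4.3 kcal/mol.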